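We start from the drawing alone: `COC[C@@]1(C(=O)OC)C[C@H:9]2[N:7]=[N:3][C@@H:5]1[CH:6]=[N:2]2>>COC[C@@]1(C(=O)OC)C[CH:9]=[N:2][CH:6]=[CH:5]1.[N:3]#[N:7]`. The forecaster thought first of the azo bridge across the ring, and expected it to leave as one very stable small molecule. As drawn, from left to right, this step is a retro-Diels-Alder loss of dinitrogen from the bicyclic adduct of an azine and an alkene.

Let us read the drawing slowly. The reactant holds a six-membered ring of five carbons and one nitrogen. One ring carbon is quaternary and carries the ester group and the methoxymethyl group. The azo bridge spans the ring, with N3 on C5 and N7 on C9. Inside the ring, C5 is joined to C6, C6 is doubly bonded to N2, and N2 is joined to C9. Two bonds break, C5-N3 and N7-C9. The N3-N7 link leaves as the triple bond of dinitrogen. In the ring that stays behind, C5-C6 rises to a double bond, C9-N2 rises to a double bond, and N2-C6 drops to a single bond.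

Now the forecaster's reasoning, step by step on the board. The forecaster reasoned that this loss should be strongly exothermic, so the transition state should be early, with the two breaking bonds only moderately stretched. The two bonds were not expected to be equivalent. The forecaster reasoned that N2 should help C9 as N7-C9 lengthens, and it expected that bond to be the longer of the two at the transition state. The forecaster reasoned that C5 would have only C6 beside it and an ordinary alkene to gain, so C5-N3 should stay the shorter bond. For the height of the climb, the forecaster judged that the unsaturated bridge should make the loss easier than in a saturated bicycle, but that the conjugated product ring would give only part of the gain. From those two thoughts the forecaster inferred a value for the barrier.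

Now we turn to the calculation and go to the top of the path: the optimised structure has a single imaginary frequency of 505i cm-1, and the path runs in one stage. How far have the two bonds stretched there? We begin from a C5-N3 distance of 1.51 Å at the reactant end of the path and arrive at a C5-N3 distance of 1.87 Å at the transition state. The forecast of 2.05 Å for C5-N3 is 0.18 Å longer than the calculated value. The other bond starts from an N7-C9 distance of 1.51 Å at the reactant end of the path and reaches an N7-C9 distance of 1.79 Å at the transition state. Concerning that distance, the forecast of 2.20 Å for N7-C9 is 0.41 Å longer than the calculated value. Side by side, N7-C9 at the transition state, 1.79 Å, is shorter than C5-N3, 1.87 Å. The forecast that N7-C9 would be the longer of the two does not hold.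

Next we ask how much bonding is left. Charges are IAO charges and bond orders are Wiberg bond orders in the IAO basis, at B3LYP-D3(BJ)/def2-SVP. The bond order of C5-N3 at the transition state, 0.55, and that of N7-C9, 0.59, are about the same. Around the ring we read a bond order of 1.25 for C5-C6 at the transition state, a bond order of 1.26 for C9-N2 and a bond order of 1.59 for N2-C6. The departing bridge has a bond order of 2.34 for N3-N7. In terms of progress, C5-N3 has made 41% of its change in bond order, and N7-C9 has made 37% of its change in bond order. On average the two breaking bonds stand at 39% of their change in bond order, and at the transition state, C5-N3 and N7-C9 are about equally far along. On the look of the saddle point, the blind forecast that the transition state would be early holds: the saddle point is early. The motion at the top involves both bonds: C5-N3 makes up 52% of the stretching of the two breaking bonds in the imaginary mode, and N7-C9 makes up 48% of the stretching of the two breaking bonds in the imaginary mode.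

That leaves the energies. What follows is electronic energy at ωB97M-V/def2-TZVP on geometries from B3LYP-D3(BJ)/def2-SVP in the gas phase wherever nothing else is named, with each barrier counted from the minimum at the reactant end of the path. For the step as a whole we have a -36.2 kcal/mol reaction energy in electronic energy between the minima at the two ends of the path at ωB97M-V/def2-TZVP//B3LYP-D3(BJ)/def2-SVP in the gas phase. How high is the climb to the top? The calculation gives a barrier of 11.4 kcal/mol in electronic energy above the minimum at the reactant end of the path at ωB97M-V/def2-TZVP//B3LYP-D3(BJ)/def2-SVP in the gas phase. The blind forecast of 24.0 kcal/mol for the barrier in electronic energy above the minimum at the reactant end of the path at ωB97M-V/def2-TZVP//B3LYP-D3(BJ)/def2-SVP in the gas phase lies 12.6 kcal/mol over the calculated value.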